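What sits on the reacting atoms, and what has to be known before any number can be trusted? The step as drawn is `CC(=O)N/[C:6](=[CH:2]\CCC[CH:4]=[CH2:5])[CH:9]=[CH2:3]>>CC(=O)N[C:6]1=[CH:9][CH2:3][CH2:5][C@@H:4]2CCC[C@H:2]21`. C6 carries the acetamide nitrogen and stands between C2 and C9. C2 and C4 each hold one hydrogen and are linked by a chain of three methylene groups, while C3 and C5 are bare methylene ends. As drawn, from left to right, this step is an intramolecular Diels-Alder reaction. Two bonds form, C2-C4 and C3-C5. C6-C9 rises to a double bond, while C2-C6, C9-C3 and C4-C5 each drop to a single bond. The drawn product has a six-membered ring, with the acetamide nitrogen on its double bond, fused to a five-membered ring. The saddle point on this path has a trans ring fusion.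

How high is the barrier, what is the reaction energy, and how much of each depends on the level chosen? The saddle point and the minima on both sides were optimised at B3LYP-D3(BJ)/def2-SVP, and each other level is a single point on those structures. The level is B3LYP-D3(BJ)/def2-SVP in the gas phase and the energies are given in electronic energy, unless something else is named; a barrier is counted from the minimum at the reactant end of the path. The step has to pass a 21.3 kcal/mol barrier in electronic energy above the minimum at the reactant end of the path at B3LYP-D3(BJ)/def2-SVP in the gas phase. The path also carries a -36.5 kcal/mol reaction energy in electronic energy between the minima at the two ends of the path at B3LYP-D3(BJ)/def2-SVP in the gas phase.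

What part does the dispersion term play in that barrier? At B3LYP-D3(BJ)/def2-SVP, in electronic energy, the D3(BJ) dispersion term lowers the barrier, counted from the minimum at the reactant end of the path, by 3.4 kcal/mol. Now the term is taken away. That level brings a 24.7 kcal/mol barrier in electronic energy above the minimum at the reactant end of the path at B3LYP/def2-SVP//B3LYP-D3(BJ)/def2-SVP in the gas phase, and with it comes a -34.9 kcal/mol reaction energy in electronic energy between the minima at the two ends of the path at B3LYP/def2-SVP//B3LYP-D3(BJ)/def2-SVP in the gas phase.

Does the basis set count once the dispersion term is back in place? Exchanging it brings a 21.2 kcal/mol barrier in electronic energy above the minimum at the reactant end of the path at B3LYP-D3(BJ)/6-31G(d)//B3LYP-D3(BJ)/def2-SVP in the gas phase. In electronic energy in the gas phase, the change from B3LYP-D3(BJ)/def2-SVP to B3LYP-D3(BJ)/6-31G(d)//B3LYP-D3(BJ)/def2-SVP moves the barrier, counted from the minimum at the reactant end of the path, by 0.2 kcal/mol, which counts as about the same. The reaction energy here is a -36.5 kcal/mol reaction energy in electronic energy between the minima at the two ends of the path at B3LYP-D3(BJ)/6-31G(d)//B3LYP-D3(BJ)/def2-SVP in the gas phase.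

A second functional remains, taken with three basis sets in turn. What does each say of the same saddle point? The opening value is a 25.5 kcal/mol barrier in electronic energy above the minimum at the reactant end of the path at ωB97X-D/def2-SVP//B3LYP-D3(BJ)/def2-SVP in the gas phase, with a -43.8 kcal/mol reaction energy in electronic energy between the minima at the two ends of the path at ωB97X-D/def2-SVP//B3LYP-D3(BJ)/def2-SVP in the gas phase. In electronic energy in the gas phase, the change from B3LYP-D3(BJ)/def2-SVP to ωB97X-D/def2-SVP//B3LYP-D3(BJ)/def2-SVP raises the barrier, counted from the minimum at the reactant end of the path, by 4.2 kcal/mol. Then comes a 27.2 kcal/mol barrier in electronic energy above the minimum at the reactant end of the path at ωB97X-D/6-311+G(d,p)//B3LYP-D3(BJ)/def2-SVP in the gas phase, with a -38.4 kcal/mol reaction energy in electronic energy between the minima at the two ends of the path at ωB97X-D/6-311+G(d,p)//B3LYP-D3(BJ)/def2-SVP in the gas phase. In electronic energy in the gas phase, the change from B3LYP-D3(BJ)/def2-SVP to ωB97X-D/6-311+G(d,p)//B3LYP-D3(BJ)/def2-SVP raises the barrier, counted from the minimum at the reactant end of the path, by 5.9 kcal/mol. The third basis set brings a 27.7 kcal/mol barrier in electronic energy above the minimum at the reactant end of the path at ωB97X-D/def2-TZVP//B3LYP-D3(BJ)/def2-SVP in the gas phase, with a -37.9 kcal/mol reaction energy in electronic energy between the minima at the two ends of the path at ωB97X-D/def2-TZVP//B3LYP-D3(BJ)/def2-SVP in the gas phase. In electronic energy in the gas phase, the change from B3LYP-D3(BJ)/def2-SVP to ωB97X-D/def2-TZVP//B3LYP-D3(BJ)/def2-SVP raises the barrier, counted from the minimum at the reactant end of the path, by 6.3 kcal/mol.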